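`C[N:7]([C:3](c1cccc(C#N)c1)=[O:5])[SiH:8](C)C`

N7 carries a methyl group and a dimethylsilyl group, whose silicon Si8 keeps one hydrogen. C3 is the carbonyl carbon, double-bonded to O5 and joined to a benzene ring with a cyano group in the meta position. The step as drawn is `C[N:7]([C:3](c1cccc(C#N)c1)=[O:5])[SiH:8](C)C>>C/[N:7]=[C:3](\c1cccc(C#N)c1)[O:5][SiH:8](C)C`. As drawn, from left to right, this step is a 1,3-shift of a silyl group from nitrogen to oxygen. The Si8-N7 bond breaks and the Si8-O5 bond forms, while N7-C3 rises to a double bond and C3-O5 drops to a single bond.

The forecaster pictured silicon bound to N7 and O5 at once in the transition state. It reasoned that silicon tolerates five-coordinate geometry fairly well and that the hydrogen on Si8 would make the approach of O5 comfortable. The forecaster argued that partly breaking a strong silicon-nitrogen bond would still cost energy. It concluded that the climb should be reachable by heating.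

For the overall energy, the forecaster reasoned that the silicon-oxygen bond would be the stronger of the two silicon bonds. It expected that gain to outweigh trading a carbon-oxygen double bond for a weaker carbon-nitrogen double bond. The forecaster thought the cyano-bearing ring would lower the cost of leaving the amide form and that conjugation with the ring would help the product. It concluded that the product should lie below the reactant.

What follows is electronic energy at ωB97M-V/def2-TZVP on geometries from B3LYP-D3(BJ)/def2-SVP in the gas phase wherever nothing else is named, with each barrier counted from the reactant at its lowest located minimum. The climb to the saddle point comes out as a barrier of 13.4 kcal/mol in electronic energy above the reactant at its lowest located minimum at ωB97M-V/def2-TZVP//B3LYP-D3(BJ)/def2-SVP in the gas phase. The blind forecast of 24.0 kcal/mol for the barrier in electronic energy above the reactant at its lowest located minimum at ωB97M-V/def2-TZVP//B3LYP-D3(BJ)/def2-SVP in the gas phase was 10.6 kcal/mol too high.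

Zero-point energy comes next, with a barrier of 12.9 kcal/mol in electronic energy with zero-point energy above the reactant at its lowest located minimum at ωB97M-V/def2-TZVP//B3LYP-D3(BJ)/def2-SVP in the gas phase. Enthalpy brings a barrier of 12.5 kcal/mol in enthalpy above the reactant at its lowest located minimum at ωB97M-V/def2-TZVP//B3LYP-D3(BJ)/def2-SVP in the gas phase. The step to free energy brings a barrier of 13.4 kcal/mol in free energy (harmonic, 1 atm) above the reactant at its lowest located minimum at ωB97M-V/def2-TZVP//B3LYP-D3(BJ)/def2-SVP in the gas phase. The other standard state, still harmonic, brings a barrier of 13.4 kcal/mol in free energy (harmonic, 1 M) above the reactant at its lowest located minimum at ωB97M-V/def2-TZVP//B3LYP-D3(BJ)/def2-SVP in the gas phase.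

The treatment of low modes after Grimme gives each vibration an entropy between that of a harmonic oscillator and that of a free rotor, closer to the rotor the softer the vibration, and it leaves zero-point energy and enthalpy harmonic. With that treatment the calculation has a barrier of 13.3 kcal/mol in free energy (low modes after Grimme, 1 atm) above the reactant at its lowest located minimum at ωB97M-V/def2-TZVP//B3LYP-D3(BJ)/def2-SVP in the gas phase. The other standard state then carries a barrier of 13.3 kcal/mol in free energy (low modes after Grimme, 1 M) above the reactant at its lowest located minimum at ωB97M-V/def2-TZVP//B3LYP-D3(BJ)/def2-SVP in the gas phase.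

The step ends with a 1.9 kcal/mol reaction energy in electronic energy between the minima at the two ends of the path at ωB97M-V/def2-TZVP//B3LYP-D3(BJ)/def2-SVP in the gas phase. The calculation also has a 3.4 kcal/mol reaction energy in electronic energy between the minima at the two ends of the path at B3LYP-D3(BJ)/def2-SVP in the gas phase. Next comes a 1.9 kcal/mol reaction energy in electronic energy between the separate, relaxed molecules of the two sides at ωB97M-V/def2-TZVP//B3LYP-D3(BJ)/def2-SVP in the gas phase. The blind forecast of -4.0 kcal/mol for the reaction energy in electronic energy between the separate, relaxed molecules of the two sides at ωB97M-V/def2-TZVP//B3LYP-D3(BJ)/def2-SVP in the gas phase was 5.9 kcal/mol too low.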